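A: How high is the barrier in this molecule?

B: Start from the drawing. `[n:4]1[n:3](-[c:5]2[cH:7]c(cc([n:6]2[CH3:2])=O)-c2ccccc2)[c:9](cc1C)[CH3:8]` The bond N3-C5 joins a five-membered ring to a six-membered ring, and a phenyl group hangs on the far side of the six-membered ring. That bond is the moving part.

A: Where do the figures come from?

B: OrbMol v2 (a neural network potential) yielded energies and coordinates.

A: What kind of motion is this?

B: No bond forms or breaks: this is the passage of two joined aromatic rings through one plane.

A: Which atoms flank the moving bond, and which meet on the way?

B: Around N3-C5, N6 bears a methyl group, C7 bears a hydrogen, C9 bears a methyl group and N4 is bare. In the flat form C9 lines up with C7, and N4 with N6.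

A: Was the other passage followed too?

B: A second flat form, C9 beside N6, was left out.

A: Before the figures, tell me the forecast.

B: The forecaster, shown only the drawing and the motion, judged this passage the milder one, as it kept the methyl groups on opposite sides. It took the methyl on C9 pressing against H7 as the real steric cost, eased by the wide exterior angles of the five-membered ring. It reckoned the methyl on N6 met only the lone pair of N4, a weak repulsion perhaps partly offset by a slight attraction. It supposed the rings could relieve the strain by splaying the angles at N3 and C5 and by puckering a little, while flattening recovered some conjugation between the electron-poor pyridone carbon and the pyrazole. It therefore settled on a moderate barrier, well below that of a doubly blocked biaryl. For the start, it reasoned that both methyl groups favoured a strong twist, while residual conjugation held the rings a little short of perpendicular.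

A: Now the calculation.

B: The potential aims to copy ωB97M-V in def2-TZVPD. Here is its answer to your first question.

Gas-phase electronic energy is meant, counted from the first minimum. The computation yields a barrier of 11.8 kcal/mol. The barrier comes from one initial conformer. The guess for the barrier, 6.0 kcal/mol, lay 5.8 kcal/mol too low.

A: Where does the path finish?

B: The end lies at 0.0 kcal/mol against the start, which counts as level.

A: How far does the bond turn?

B: At the start the twist about N3-C5 is about 70°, at the saddle point 7°, at the end about 65°. The forecast of 72° for the twist at the start was about 2° too wide. The torsion C9-N3-C5-N6 measures 169° in the transition state.

A: What happens at the contacts?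

B: At the transition state, where C9 meets C7, H8···H7 is down to 1.98 Å. Where N4 passes N6, the nearest approach is N4···H2 at 2.34 Å.

A: And the moving bond itself?

B: N3-C5 runs from 1.41 Å at the start to 1.42 Å at the saddle and to 1.41 Å at the end. The angle N4-N3-C5 stays at 120° throughout.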